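`F/[CH:8]=[CH:5]/[CH:4]=[CH2:6].O=C1CC[CH:2]=[C:9]1Br`

Let us start with the bonds. C6-C9 forms and C8-C2 forms, and these are the two new bonds between the diene `F/[CH:8]=[CH:5]/[CH:4]=[CH2:6]` and the bromo enone `O=C1CC[CH:2]=[C:9]1Br`. Within the diene, C6-C4 drops to a single bond and C5-C8 drops to a single bond, while C4-C5 rises to a double bond. In the enone, C9-C2 drops to a single bond. The product is `O=C1CC[C@H:2]2[C@H:8](F)[CH:5]=[CH:4][CH2:6][C@@:9]12Br`. C8 carries the fluorine, and C9 carries the bromine and sits next to the carbonyl carbon. At the saddle point the reacting atoms form a ring of six atoms, and the arrangement is exo.

We have the saddle point and the minima on both sides optimised at B3LYP-D3(BJ)/def2-SVP in the gas phase. Each of the other levels enters as a single point on those geometries. What we want to know is this: how high is the barrier, and how much does the answer depend on the level we ask? Before any energy goes on the board, we fix our convention: energies are given in electronic energy at B3LYP-D3(BJ)/def2-SVP in the gas phase, unless something else is named, and a barrier is counted from the separated molecules.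

We take the shifts one level at a time, beginning with the relative of the geometry's own level. For that one, in electronic energy in the gas phase, the change from B3LYP-D3(BJ)/def2-SVP to B3LYP/6-31G(d)//B3LYP-D3(BJ)/def2-SVP raises the barrier, counted from the separated molecules, by 11.6 kcal/mol. Next on the board is another level, where, in electronic energy in the gas phase, the change from B3LYP-D3(BJ)/def2-SVP to M06-2X/def2-TZVP//B3LYP-D3(BJ)/def2-SVP raises the barrier, counted from the separated molecules, by 5.8 kcal/mol. For the remaining level we write that, in electronic energy in the gas phase, the change from B3LYP-D3(BJ)/def2-SVP to ωB97X-D/def2-SVP//B3LYP-D3(BJ)/def2-SVP raises the barrier, counted from the separated molecules, by 4.3 kcal/mol.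

Now the barriers themselves, in the same order. At the geometry's own level the calculation gives a 15.2 kcal/mol barrier in electronic energy above the separated molecules at B3LYP-D3(BJ)/def2-SVP in the gas phase. Beside it we write a 26.8 kcal/mol barrier in electronic energy above the separated molecules at B3LYP/6-31G(d)//B3LYP-D3(BJ)/def2-SVP in the gas phase. Then comes a 21.1 kcal/mol barrier in electronic energy above the separated molecules at M06-2X/def2-TZVP//B3LYP-D3(BJ)/def2-SVP in the gas phase. The final entry for this saddle point is a 19.5 kcal/mol barrier in electronic energy above the separated molecules at ωB97X-D/def2-SVP//B3LYP-D3(BJ)/def2-SVP in the gas phase.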